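`C[Si](C)(C)Cc1cc[c:1](-[c:2]2[n:6][o:5][c:8](=O)[o:4]2)o1`

In the drawn reactant, C2 is a carbon of a five-membered ring, bonded in that ring to N6 and O4, and it carries a furan ring through C1. The ring runs on from N6 through O5 to C8, and C8 is bonded back to O4 and bears a carbonyl oxygen outside the ring. C1 stands next to the furan oxygen, and the other carbon beside that oxygen bears the trimethylsilylmethyl group. The reaction as drawn is `C[Si](C)(C)Cc1cc[c:1](-[c:2]2[n:6][o:5][c:8](=O)[o:4]2)o1>>C[Si](C)(C)Cc1cc[c:1]([N:6]=[C:2]=[O:4])o1.O=[C:8]=[O:5]`. As drawn, from left to right, this step is a loss of carbon dioxide from a dioxazolone to an isocyanate (the Lossen type). The drawing requires one new bond, C1-N6, and three broken ones, C1-C2, N6-O5 and C8-O4, with O5 and C8 leaving as carbon dioxide.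

From these structures a forecaster reasoned that the weak N6-O5 bond would be the trigger. It expected C1 to slide from C2 onto N6 as that bond stretched. The forecaster thought that C1 would donate into the nitrogen, and that this should ease the barrier. The barrier should then be set by the cost of breaking N6-O5 while the migration began. The forecaster argued that C8-O4 should give way only once the nitrogen had been relieved. The forecaster concluded that the path would run in two stages, with N6-O5 stretching and C1 migrating in the first and C8-O4 breaking in the second. The forecaster reasoned that so exothermic a step should have no late transition state, and it pictured a central one.

Now the path itself. Energies are given in electronic energy at B3LYP-D3(BJ)/def2-SVP in the gas phase and a barrier is counted from the minimum at the reactant end of the path, unless something else is named, and bond orders are Wiberg bond orders in the IAO basis. For the pair C1 and N6 and for the ring bonds N6-O5 and C8-O4, 1% into the stretch of the path in which the bonds change, the electronic energy at B3LYP-D3(BJ)/def2-SVP in the gas phase stands at 10.5 kcal/mol above the minimum at the reactant end of the path; C1-N6 is 2.34 Å long (bond order 0.02), C1-C2 is 1.47 Å long (1.01), N6-O5 is 1.50 Å long (0.93), C8-O4 is 1.46 Å long (0.88).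

Where does the transition state lie? The transition state is reached at 29% of the stretch of the path in which the bonds change. How do the four bonds stand at that point? 29% into the stretch of the path in which the bonds change, the electronic energy at B3LYP-D3(BJ)/def2-SVP in the gas phase stands at 37.7 kcal/mol above the minimum at the reactant end of the path; C1-N6 is 2.06 Å long (bond order 0.24), C1-C2 is 1.48 Å long (0.91), N6-O5 is 1.97 Å long (0.34), C8-O4 is 1.90 Å long (0.34).

The climb comes out as a 42.0 kcal/mol barrier above the minimum at the reactant end of the path, in electronic energy at ωB97M-V/def2-TZVP//B3LYP-D3(BJ)/def2-SVP in the gas phase. On the path's own profile the calculation has a 37.7 kcal/mol barrier above the minimum at the reactant end of the path, in electronic energy at B3LYP-D3(BJ)/def2-SVP in the gas phase. The blind forecast of 32.0 kcal/mol for the barrier in electronic energy above the minimum at the reactant end of the path at B3LYP-D3(BJ)/def2-SVP in the gas phase lies 5.7 kcal/mol under the calculated value. In terms of position, the blind forecast that the transition state would be central holds: early or late is judged here by the bond orders: on average the four forming and breaking bonds have come 42% of their way at the transition state (early under 40%, late over 60%), which makes it central; the place on the way, in per cent of the stretch, is a second measure. N6-O5 and C8-O4 are about equally far along at the transition state, and at the transition state, C1-N6 is less advanced than C8-O4.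

Do the bonds change together or one after the other? The blind forecast that N6-O5 would change before C8-O4 along the path does not hold: along the path C8-O4 and N6-O5 change together. Along the path C8-O4 changes before C1-N6, and along the path C1-C2 lags behind C1-N6. The blind forecast that the path would run in two stages does not hold: the path runs in one stage.

On the furan side, with C1-C2 as the bond to watch, 76% into the stretch of the path in which the bonds change, the electronic energy at B3LYP-D3(BJ)/def2-SVP in the gas phase stands at 1.1 kcal/mol below the minimum at the reactant end of the path; C1-N6 is 1.47 Å long (bond order 0.87), C1-C2 is 1.72 Å long (0.38), N6-O5 is 2.62 Å long (0.00), C8-O4 is 2.44 Å long (0.02). At 76% of that stretch the path is not yet at its end: the energy there lies 45.2 kcal/mol above the minimum at the product end of the path. For the step the calculation gives a -46.3 kcal/mol reaction energy between the minima at the two ends of the path, in electronic energy at B3LYP-D3(BJ)/def2-SVP in the gas phase.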